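Look at the reaction as drawn: `Br[C:5]([CH:3]=[CH2:4])=[CH2:9].C/[N:7]=[CH:2]/c1cccc(Cl)c1>>C[N:7]1[CH2:4][CH:3]=[C:5](Br)[CH2:9][C@H:2]1c1cccc(Cl)c1`. In the left-hand molecule, bromine sits on C5, and C5 is bonded to C3 and C9. In the imine, a methyl group sits on N7, and C2 carries a benzene ring with chlorine at a meta position. What must change? C9-C2 forms, and C4-N7 forms. C5-C3 rises to a double bond. C9-C5, C3-C4 and C2-N7 each drop to a single bond. The product is a six-membered ring with one nitrogen, and the bromine stays on that ring. The step drawn here, read from left to right, is a hetero-Diels-Alder reaction of a diene with a heterodienophile.

How high should the barrier be, judging from the structures alone? The forecaster reasoned that the bromine on C5 would do little to raise the diene's reactivity. It argued that the imine would be a less willing partner than an electron-poor alkene. The forecaster judged that the orbital match with the diene would be only fair. The meta chlorine should make C2 somewhat more electrophilic and should help slightly. And the energy of the whole step? The forecaster reasoned that trading two pi bonds for two sigma bonds and closing a ring would be downhill. It argued that the step would release a little less than an all-carbon case because the new carbon-nitrogen sigma bond would be weaker than a carbon-carbon one.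

Now to the calculation. Unless something else is named, an energy here is an electronic energy at ωB97M-V/def2-TZVP on geometries from B3LYP-D3(BJ)/def2-SVP in the gas phase and a barrier is counted from the separated molecules. For this step the calculation arrives at a 20.6 kcal/mol barrier above the separated molecules, in electronic energy at ωB97M-V/def2-TZVP//B3LYP-D3(BJ)/def2-SVP in the gas phase. Concerning the height of the saddle point, the blind forecast of 28.0 kcal/mol for the barrier in electronic energy above the separated molecules at ωB97M-V/def2-TZVP//B3LYP-D3(BJ)/def2-SVP in the gas phase came out 7.4 kcal/mol too high.

Which kind of energy do you mean when you say barrier? Zero-point energy is the vibrational energy that a molecule keeps even at absolute zero. With that term in the count, you reach a 22.4 kcal/mol barrier above the separated molecules, in electronic energy with zero-point energy at ωB97M-V/def2-TZVP//B3LYP-D3(BJ)/def2-SVP in the gas phase. Enthalpy brings a 21.8 kcal/mol barrier above the separated molecules, in enthalpy at ωB97M-V/def2-TZVP//B3LYP-D3(BJ)/def2-SVP in the gas phase. Free energy comes next, and you read a 35.9 kcal/mol barrier above the separated molecules, in free energy (harmonic, 1 atm) at ωB97M-V/def2-TZVP//B3LYP-D3(BJ)/def2-SVP in the gas phase. Now change the treatment of low modes and the standard state, and you find a 35.2 kcal/mol barrier above the separated molecules, in free energy (low modes after Grimme, 1 M) at ωB97M-V/def2-TZVP//B3LYP-D3(BJ)/def2-SVP in the gas phase.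

Now hold the geometries and vary the level. Side by side, the barrier in electronic energy above the separated molecules in the gas phase, always with the saddle point and the minima on both sides as optimised at B3LYP-D3(BJ)/def2-SVP, comes to 13.9 kcal/mol at B3LYP-D3(BJ)/def2-SVP, 17.6 kcal/mol at B3LYP-D3(BJ)/def2-TZVP, 14.7 kcal/mol at PBE0-D3(BJ)/def2-TZVP, 20.3 kcal/mol at ωB97X-D/def2-TZVP and 20.6 kcal/mol at ωB97M-V/def2-TZVP.

Does a continuum solvent move the barrier? Going from the gas phase to a conductor-like polarizable continuum model of acetonitrile at B3LYP-D3(BJ)/def2-SVP, in electronic energy, raises the barrier, counted from the separated molecules, by 1.2 kcal/mol. For the other solvent, going from the gas phase to the SMD (solvation model based on density) continuum model of toluene at B3LYP-D3(BJ)/def2-SVP, in electronic energy, moves the barrier, counted from the separated molecules, by 0.2 kcal/mol: the two values count as about the same.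

Where does the step lead? The path ends with a reaction energy that comes to -28.4 kcal/mol between the minima at the two ends of the path, in electronic energy at ωB97M-V/def2-TZVP//B3LYP-D3(BJ)/def2-SVP in the gas phase. The blind forecast of -30.0 kcal/mol for the reaction energy in electronic energy between the separate, relaxed molecules of the two sides at ωB97M-V/def2-TZVP//B3LYP-D3(BJ)/def2-SVP in the gas phase came out 3.7 kcal/mol too high.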